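Which groups sit on the reacting atoms of `NC(=O)[C:2](/[CH:3]=[CH:5]/CCCC[CH:4]=[CH2:7])=[CH2:9]>>NC(=O)[C:2]1=[CH:3][C@@H:5]2CCCC[C@H:4]2[CH2:7][CH2:9]1`? C2 carries the primary amide group and a double bond to the methylene end C9. C3 carries only hydrogen beside its links to C2 and C5. C5 carries the tether of four methylene groups that runs to C4, and C4 is double-bonded to the methylene end C7.

What must change? C5-C4 and C9-C7 form. C3-C2 rises to a double bond, while C5-C3, C2-C9 and C4-C7 each drop to a single bond. The product holds two fused six-membered rings. The step drawn here, read from left to right, is an intramolecular Diels-Alder reaction.

What would one expect from the structures alone? The forecaster expected the amide group to slow the step slightly. The forecaster reasoned that the plain terminal alkene would leave neither partner strongly polarized. It thought the tether would link the two ends comfortably and that the entropic advantage of a single molecule would help. A barrier somewhat below that of an unactivated intermolecular case should result. The forecaster expected a strongly exothermic step because two pi bonds would give way to two single bonds. It argued that the product alkene would stay conjugated with the carbonyl group.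

How high is the climb? Here, unless something else is named, an energy here is an electronic energy at ωB97M-V/def2-TZVP on geometries from B3LYP-D3(BJ)/def2-SVP in the gas phase, and a barrier is counted from the reactant at its lowest located minimum. The calculation finds a barrier of 22.1 kcal/mol in electronic energy above the reactant at its lowest located minimum at ωB97M-V/def2-TZVP//B3LYP-D3(BJ)/def2-SVP in the gas phase. The blind forecast of 25.0 kcal/mol for the barrier in electronic energy above the reactant at its lowest located minimum at ωB97M-V/def2-TZVP//B3LYP-D3(BJ)/def2-SVP in the gas phase lies 2.9 kcal/mol over the calculated value. At the saddle point the ring fusion is trans.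

What happens to that figure in the other kinds of energy? First comes a barrier of 23.2 kcal/mol in electronic energy with zero-point energy above the reactant at its lowest located minimum at ωB97M-V/def2-TZVP//B3LYP-D3(BJ)/def2-SVP in the gas phase. Next stands a barrier of 21.7 kcal/mol in enthalpy above the reactant at its lowest located minimum at ωB97M-V/def2-TZVP//B3LYP-D3(BJ)/def2-SVP in the gas phase.

And in free energy? The harmonic treatment gives a barrier of 27.4 kcal/mol in free energy (harmonic, 1 atm) above the reactant at its lowest located minimum at ωB97M-V/def2-TZVP//B3LYP-D3(BJ)/def2-SVP in the gas phase. The treatment of the low modes gives a barrier of 25.8 kcal/mol in free energy (low modes after Grimme, 1 atm) above the reactant at its lowest located minimum at ωB97M-V/def2-TZVP//B3LYP-D3(BJ)/def2-SVP in the gas phase.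

The standard state names the reference concentration of a free energy: a set pressure for a gas, or a set molarity for a dissolved substance. The molar standard state brings a barrier of 27.4 kcal/mol in free energy (harmonic, 1 M) above the reactant at its lowest located minimum at ωB97M-V/def2-TZVP//B3LYP-D3(BJ)/def2-SVP in the gas phase. Its counterpart with the low modes treated is a barrier of 25.8 kcal/mol in free energy (low modes after Grimme, 1 M) above the reactant at its lowest located minimum at ωB97M-V/def2-TZVP//B3LYP-D3(BJ)/def2-SVP in the gas phase.

From where is the count taken? So far it starts at the reactant at its lowest located minimum. The minimum at the reactant end of the path is a starting point of its own, and from it the calculation has a barrier of 21.7 kcal/mol in electronic energy above the minimum at the reactant end of the path at ωB97M-V/def2-TZVP//B3LYP-D3(BJ)/def2-SVP in the gas phase.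

Where does the step lead? The step ends with a reaction energy in electronic energy between the separate, relaxed molecules of the two sides at ωB97M-V/def2-TZVP//B3LYP-D3(BJ)/def2-SVP in the gas phase that comes to -46.9 kcal/mol. On the energy of the whole step, the blind forecast of -40.0 kcal/mol for the reaction energy in electronic energy between the separate, relaxed molecules of the two sides at ωB97M-V/def2-TZVP//B3LYP-D3(BJ)/def2-SVP in the gas phase lies 6.9 kcal/mol over the calculated value. The path has a reaction energy in electronic energy between the minima at the two ends of the path at ωB97M-V/def2-TZVP//B3LYP-D3(BJ)/def2-SVP in the gas phase that comes to -47.1 kcal/mol. There is also a reaction energy in electronic energy between the minima at the two ends of the path at B3LYP-D3(BJ)/def2-SVP in the gas phase that comes to -46.2 kcal/mol.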